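What sits at the reacting atoms of `COC(=O)C[N+:6](=[CH2:8])[O-:1].CO[C:5]#[CH:9]>>COC(=O)C[N:6]1[CH2:8][C:5](OC)=[CH:9][O:1]1`? In the left-hand molecule, C8 is a methylene end with two hydrogens, double-bonded to N6. N6 bears a formal positive charge, and O1, bonded to N6, bears a formal negative charge. The third substituent on N6 is a methylene link to a methyl ester, which places the ester group one carbon away from N6. The other molecule is a terminal alkyne: C5 bears a methoxy group through its oxygen, and C9 bears one hydrogen.

The step drawn here, read from left to right, is a 1,3-dipolar cycloaddition of a nitrone to an alkyne.

Which atoms are joined? Two bonds form. The new bond C8-C5 joins the methylene end of the nitrone to the alkyne carbon that bears the methoxy group. The new bond O1-C9 joins the negatively charged oxygen to the alkyne carbon that bears the hydrogen.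

What becomes of the bonds already present? C8-N6 drops to a single bond, and C5-C9 drops to a double bond. N6-O1 is drawn as a single bond on both sides of the arrow. No bond of the ester group or of the methoxy group changes, and no atom leaves.

What is new in the product? `COC(=O)C[N:6]1[CH2:8][C:5](OC)=[CH:9][O:1]1` holds a ring of five atoms, closed through N6, C8, C5, C9 and O1. Its drawn structure carries no formal charges, the methoxy group stands on the ring double bond at C5, and N6 keeps the methylene link to the ester.

The geometries come from B3LYP-D3(BJ)/def2-SVP; the barriers, electronic energies in the gas phase, count from the separated molecules. This step's barrier is 6.9 kcal/mol at B3LYP-D3(BJ)/def2-SVP and 12.2 kcal/mol at ωB97M-V/def2-TZVP: it moves by +5.3 kcal/mol. Its class, 194 steps computed alike, has a median of +4.8 kcal/mol for that change, with eight of ten from +3.5 kcal/mol to +5.6 kcal/mol: this step lies inside that span. A next step of this class computed alike: its barrier at B3LYP-D3(BJ)/def2-SVP plus the class's median, give or take 1.3 kcal/mol, is what to expect at ωB97M-V/def2-TZVP: it held in eight of ten or more of these steps. This step's own sum, 11.7 kcal/mol, misses its barrier at ωB97M-V/def2-TZVP by 0.5 kcal/mol: within the allowance.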